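`Clc1ccc([N:7]=[N+:3]=[N-:8])cc1.CS[C:9]#[C:5]C`

Good morning, everyone. Let's begin with the bonds that have to be made: N7-C9 and N8-C5. Two bonds form, and no bond has to break. Here is the reaction as drawn, with labels on the reacting atoms: `Clc1ccc([N:7]=[N+:3]=[N-:8])cc1.CS[C:9]#[C:5]C>>CS[c:9]1[n:7](-c2ccc(Cl)cc2)[n:3][n:8][c:5]1C`. The step drawn here, read from left to right, is a 1,3-dipolar cycloaddition of an azide to an alkyne.

Now read the structures with me. On the left, N7 is the azide nitrogen bonded to the chlorophenyl ring, N3 is the central nitrogen with the formal positive charge, and N8 is the terminal nitrogen with the formal negative charge. In the other partner, C9 and C5 are joined by a triple bond; C9 carries the methylthio group and C5 carries a methyl group.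

Now trace the atoms across the arrow. On the right, N7 is bonded to C9 and N8 is bonded to C5, while N3 stands between N7 and N8. The chlorophenyl ring stays on N7, the sulfur stays on C9 and the methyl group stays on C5. Count the atoms of the new ring in the product: three nitrogens and two carbons, a five-membered ring. You will find C9-C5, a triple bond on the left, in that ring on the right, and N3-N8 as well.

Two conventions for all that comes next. The level is B3LYP-D3(BJ)/def2-SVP in the gas phase, the energies are given in electronic energy and a barrier is counted from the complex of the two partners, unless something else is named. Bond orders are Wiberg bond orders in the IAO basis and charges are IAO charges.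

Now walk along the path from the reactant end. Keep your eyes on the gaps between N7 and C9 and between N8 and C5. The point at 26% of the stretch of the path in which the bonds change has an electronic energy at B3LYP-D3(BJ)/def2-SVP in the gas phase of 21.2 kcal/mol above the complex of the two partners, with 2.30 Å for N7-C9 (bond order 0.21), 2.13 Å for N8-C5 (0.28).

Where does the transition state lie? The transition state lies at 29% of the stretch of the path in which the bonds change. And how high is it? The calculation gives a 21.3 kcal/mol barrier at B3LYP-D3(BJ)/def2-SVP in the gas phase, in electronic energy, above the complex of the two partners. Beside it stands a 25.4 kcal/mol barrier at ωB97M-V/def2-TZVP//B3LYP-D3(BJ)/def2-SVP in the gas phase, in electronic energy, above the complex of the two partners. How far have the two forming bonds come at that saddle point? The two forming bonds have made 23% of their change in bond order at the transition state, on average: by that measure (under 40% early, over 60% late) it is early; where it lies on the way, in per cent of the stretch, is another measure. The path has a single stage.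

Look again at N7-C9 and N8-C5, the two bonds that close the new ring. The point at 99% of the stretch of the path in which the bonds change has an electronic energy at B3LYP-D3(BJ)/def2-SVP in the gas phase of 38.4 kcal/mol below the complex of the two partners, with 1.47 Å for N7-C9 (bond order 1.13), 1.38 Å for N8-C5 (1.26). From the point at 99% of that stretch the energy has 22.8 kcal/mol yet to fall to the minimum at the product end of the path. Across the step the calculation finds a reaction energy of -61.2 kcal/mol at B3LYP-D3(BJ)/def2-SVP in the gas phase, in electronic energy, between the minima at the two ends of the path.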